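`C[C:3]([CH3:4])=[CH:8]/[CH:6]=[N:2]/c1cccc(C(F)(F)F)c1>>C[C:3](=[CH2:4])/[CH:8]=[CH:6]\[NH:2]c1cccc(C(F)(F)F)c1`

`C[C:3]([CH3:4])=[CH:8]/[CH:6]=[N:2]/C1CC1>>C[C:3](=[CH2:4])/[CH:8]=[CH:6]\[NH:2]C1CC1`

Taken from left to right as drawn, the one reaction is a [1,5] sigmatropic shift of hydrogen from a methyl group, cis to the imine carbon and facing the lone pair of nitrogen, to the nitrogen of a 1-azadiene, giving a dienamine and so is the other.

The single change between the two structures is the group on N2: a 3-(trifluoromethyl)phenyl group in the 3-(trifluoromethyl)phenyl member, a cyclopropyl group in the cyclopropyl member. On the left-hand side of each reaction stands an azadiene whose chain runs N2, C6, C8, C3, with C4 a methyl carbon on C3 that carries H4. On the right-hand side stands a dienamine. In both members the right-hand side has the bond H4-N2, which the left-hand side lacks, and the bond H4-C4 is gone. C4-C3 rises to a double bond, giving a methylene end at C4, and C8-C6 rises to a double bond. C3-C8 drops to a single bond, and C6-N2 drops to a single bond. The changed group sits directly on N2, an atom whose bonds change, on both sides of each reaction: on the left-hand side it stands beside the double bond to C6, on the right-hand side beside H4 and the single bond to C6. In the cyclopropyl member, N2 is bonded to a carbon of the cyclopropyl ring. In the 3-(trifluoromethyl)phenyl member, N2 is bonded to a carbon of the phenyl ring, and the trifluoromethyl group stands meta to N2, further off from the atoms whose bonds change.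

Neither the kind of energy nor the medium changes: each number is an electronic reaction energy in the gas phase; lower means further towards the negative; at 1.0 kcal/mol or less apart, two reaction energies are too close to call; the structures of reactants and products were optimised once, at B3LYP-D3(BJ)/def2-SVP, and both levels use them; either member's reaction energy is a difference between the reactant and the product, each at its lowest located minimum: right-hand side less left-hand side.

The reaction energies at B3LYP-D3(BJ)/def2-SVP are 1.7 kcal/mol (the 3-(trifluoromethyl)phenyl member) and 6.0 kcal/mol (the cyclopropyl member); the difference comes to 4.3 kcal/mol, and the lower value belongs to the 3-(trifluoromethyl)phenyl member.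

For the reaction energy at B3LYP-D3(BJ)/def2-TZVP the calculation returns 2.0 kcal/mol for the 3-(trifluoromethyl)phenyl member and 6.5 kcal/mol for the cyclopropyl member, so that the 3-(trifluoromethyl)phenyl member lies 4.5 kcal/mol lower.

The difference, the cyclopropyl member's reaction energy less the 3-(trifluoromethyl)phenyl member's, is itself a reaction energy: that of a formal exchange, the cyclopropyl member's reaction run forwards and the 3-(trifluoromethyl)phenyl member's run backwards.

The step from B3LYP-D3(BJ)/def2-SVP to B3LYP-D3(BJ)/def2-TZVP changes the reaction energy of the 3-(trifluoromethyl)phenyl member by +0.3 kcal/mol and that of the cyclopropyl member by +0.5 kcal/mol; the difference between the two changes by 0.2 kcal/mol, from +4.3 kcal/mol to +4.5 kcal/mol.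

In this class, where 57 pairs of 46 reactions are counted, this change of level shifts a reaction energy by 0.3 kcal/mol and the difference within a pair by 0.2 kcal/mol, median sizes; in eight pairs out of ten the difference changes by at most 0.8 kcal/mol; for the 50 pairs that can be ranked at B3LYP-D3(BJ)/def2-SVP, the ranking at B3LYP-D3(BJ)/def2-TZVP is the same in 46, reversed in none and too close to call in 4; this pair is part of that count.

For a pair of the class that was not counted, take the difference as it stands at B3LYP-D3(BJ)/def2-SVP and use that value at B3LYP-D3(BJ)/def2-TZVP: eight pairs out of ten stay within 0.8 kcal/mol; the ranking is kept in 46 of 50 ranked pairs; the 0.2 kcal/mol of a difference compares with 0.3 kcal/mol for a reaction energy on its own: larger, though not double; what is measured is the change of level, not the error of either level.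

For this pair the rule is off by 0.2 kcal/mol, a miss within the 0.8 kcal/mol that covers eight pairs in ten; and the 3-(trifluoromethyl)phenyl member keeps the lower reaction energy from B3LYP-D3(BJ)/def2-SVP to B3LYP-D3(BJ)/def2-TZVP.

How often such an estimate holds was counted on some computed cases of the class; for further cases it may hold less often.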